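`CC(C)[C:8]#[N+:9][C-:10](C)[CH:2]=[C:7](C)[CH3:6]>>CC(C)/[CH:8]=[N:9]/[C:10](C)=[CH:2]\[C:7](C)=[CH2:6]`

`C[C:7]([CH3:6])=[CH:2][C-:10](C)[N+:9]#[C:8]c1ccccc1>>C[C:7](=[CH2:6])/[CH:2]=[C:10](C)\[N:9]=[CH:8]\c1ccccc1`

The two reactions shown share their class: either one, taken from left to right as drawn, is a [1,6] shift of hydrogen from a methyl group, cis to the dipole on the far carbon of the vinyl group, to the nitrile carbon of a C-vinyl nitrile ylide, giving a 2-azatriene.

The one thing that separates the isopropyl member from the phenyl member is the group on C8: the isopropyl member has an isopropyl group there, bonded through its central carbon, and the phenyl member has a phenyl group, bonded through a ring carbon. On the left-hand side of each reaction stands the ylide. Its C8 is the nitrile carbon, N9 bears the positive formal charge and C10 the negative one, C2 is double-bonded to C7, and C7 carries the methyl group that contains C6 and H6. On the right-hand side stands the product, which has no formal charges as drawn. In both members the new bond is H6-C8, and H6-C6 breaks. C6-C7 rises to a double bond, C2-C10 rises to a double bond, and C7-C2 drops to a single bond. The carbon-nitrogen triple bond of the left-hand side is a double bond on the right-hand side. On each side the varied group is bonded directly to C8, an atom whose bonds change. The chain from C8 runs through N9, C10, C2 and C7 to C6, and the varied group stands at the opposite end of that chain from C6.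

Both reaction energies are defined alike: the difference between the reactant and the product, each at its lowest located minimum, with the left-hand side subtracted; the structures of reactants and products were optimised once, at B3LYP-D3(BJ)/def2-SVP, and both levels use them; the reaction energies compared are electronic ones, for the gas phase; reaction energies are ranked with their signs, the more negative being the lower, and not ranked at 1.0 kcal/mol or less apart. The reaction energies at B3LYP-D3(BJ)/def2-SVP are -22.6 kcal/mol (the isopropyl member) and -25.1 kcal/mol (the phenyl member); the difference comes to 2.5 kcal/mol, and the lower value belongs to the phenyl member. For the reaction energy at B3LYP-D3(BJ)/def2-TZVP the calculation returns -23.6 kcal/mol for the isopropyl member and -25.5 kcal/mol for the phenyl member, so that the phenyl member lies 1.9 kcal/mol lower. The difference, the phenyl member's reaction energy less the isopropyl member's, is what a formal exchange would cost or give: the phenyl member's reaction forwards together with the isopropyl member's backwards. On going from B3LYP-D3(BJ)/def2-SVP to B3LYP-D3(BJ)/def2-TZVP the reaction energy of the isopropyl member shifts by -1.0 kcal/mol, the one of the phenyl member by -0.4 kcal/mol; with its sign, the difference is -2.5 kcal/mol before and -1.9 kcal/mol after the change, 0.6 kcal/mol apart. For 123 counted pairs from 113 reactions of the class, the median sizes are 0.7 kcal/mol for the shift of a reaction energy and 0.4 kcal/mol for the change of a difference; in eight pairs out of ten the change stays at 0.7 kcal/mol or less; a lower member is named at B3LYP-D3(BJ)/def2-SVP in 88 pairs; at B3LYP-D3(BJ)/def2-TZVP that member stays lower in 77, gives way in none, and the call is too close in 11; this pair was itself counted for the class. If a further pair from the class is to be judged, the difference at B3LYP-D3(BJ)/def2-SVP serves as the estimate at B3LYP-D3(BJ)/def2-TZVP, to within 0.7 kcal/mol eight times out of ten; in 77 of the 88 ranked pairs the lower member stays the same; for a single reaction energy the median shift is 0.7 kcal/mol: above a difference's 0.4 kcal/mol, yet under twice that; whether either level is right in itself, these counts do not say. This pair's own difference changes by 0.6 kcal/mol between the two settings, within the rule's 0.7 kcal/mol; at B3LYP-D3(BJ)/def2-SVP as at B3LYP-D3(BJ)/def2-TZVP, the lower reaction energy belongs to the phenyl member.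

How often such an estimate holds was counted on some computed cases of the class; for further cases it may hold less often.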